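For the step `COC[N:2]=[N+:5]=[N-:9].Fc1cccc([C:8]#[CH:6])c1>>COC[n:2]1[n:5][n:9][cH:6][c:8]1-c1cccc(F)c1`, how high is the barrier, and how far does its number differ from level to level for one and the same saddle point?

Two bonds have to be made, N2-C8 and N9-C6, and no bond has to be broken outright. C8-C6 is drawn as the triple bond of the alkyne, and N2-N5 and N5-N9 are drawn as the double bonds of the azide chain; in the product these atoms stay joined, as ring bonds. N2 carries the methoxymethyl group, C8 the fluorophenyl ring and C6 its hydrogen. The new bonds N2-C8 and N9-C6 close a ring through N2, N5, N9, C6 and C8. As drawn, from left to right, this step is a 1,3-dipolar cycloaddition of an azide to an alkyne.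

The saddle point and the minima on both sides were optimised at B3LYP-D3(BJ)/def2-SVP, and every other level here is a single point on those geometries. At the saddle point the reacting atoms form a ring of five atoms. What does a change of level do to the barrier of this one saddle point, and what barrier does each level give? Energies are given in electronic energy at B3LYP-D3(BJ)/def2-SVP in the gas phase and a barrier is counted from the separated molecules, unless something else is named.

Take the levels one functional after another. Going from B3LYP-D3(BJ)/def2-SVP to PBE0-D3(BJ)/def2-TZVP//B3LYP-D3(BJ)/def2-SVP, in electronic energy in the gas phase, raises the barrier, counted from the separated molecules, by 3.2 kcal/mol. The second single point comes next: going from B3LYP-D3(BJ)/def2-SVP to ωB97X-D/def2-TZVP//B3LYP-D3(BJ)/def2-SVP, in electronic energy in the gas phase, raises the barrier, counted from the separated molecules, by 7.6 kcal/mol.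

What are the barriers themselves? Beginning from the geometry's own level and keeping the same order, the barrier in electronic energy above the separated molecules in the gas phase, always with the saddle point and the minima on both sides as optimised at B3LYP-D3(BJ)/def2-SVP, comes to 11.9 kcal/mol at B3LYP-D3(BJ)/def2-SVP, 15.1 kcal/mol at PBE0-D3(BJ)/def2-TZVP and 19.5 kcal/mol at ωB97X-D/def2-TZVP.

One question remains, on the two ends of the path: what energy lies between the relaxed reactants and the product at each level? The calculation arrives at a reaction energy that comes to -76.0 kcal/mol between the separate, relaxed molecules of the two sides, in electronic energy at B3LYP-D3(BJ)/def2-SVP in the gas phase. Next stands a reaction energy that comes to -77.6 kcal/mol between the separate, relaxed molecules of the two sides, in electronic energy at PBE0-D3(BJ)/def2-TZVP//B3LYP-D3(BJ)/def2-SVP in the gas phase. The series closes with a reaction energy that comes to -73.8 kcal/mol between the separate, relaxed molecules of the two sides, in electronic energy at ωB97X-D/def2-TZVP//B3LYP-D3(BJ)/def2-SVP in the gas phase.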